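Groups first, straight off the drawing, `CC(=O)[C:4](/[CH:6]=[CH:9]\[CH:8]=[CH:7]\C)=[C:3]=O>>CC(=O)[C:4]1=[CH:6][CH:9]=[CH:8][C@@H:7](C)[C:3]1=O`: a methyl group on C7, the ketene oxygen on C3, and an acetyl group on C4, the atom next to C3.

The step drawn here, read from left to right, is a six-electron ring closure of a dienylketene to a cyclohexa-2,4-dienone.

The left side is one open-chain molecule: C3 is the ketene carbon, double-bonded to C4, and from C4 the diene runs through C6, C9 and C8 to the chain end C7. The double bond C6-C9 is drawn cis, with C4 and C8 on one side of it, and the double bond C8-C7 is drawn trans, with C9 and the methyl group on opposite sides. The right side is one cyclic ketone with C3 as its carbonyl carbon. Its ring has six members, all of them carbon. New on the product side: C3-C7 forms, joining the two ends of the chain and closing the ring. Nothing is cut: every connection of the left side is still there on the right. C3-C4 drops to a single bond. C6-C9 drops to a single bond, and C8-C7 drops to a single bond. C4-C6 rises to a double bond, and C9-C8 rises to a double bond. On the right, C7 is a stereocentre, drawn as one configuration.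

The class is one in which one molecule becomes another; both reaction energies are taken between the reactant and the product, each at its lowest located minimum, the reactant side's energy being taken off the product side's; the level is B3LYP-D3(BJ)/def2-SVP in the gas phase, for geometries and harmonic frequencies too. For this step the calculation gives a reaction energy of -20.8 kcal/mol in electronic energy and of -18.7 kcal/mol with zero-point energy: its correction is +2.1 kcal/mol. Every vibration keeps some energy even at absolute zero, its zero-point energy; as many molecules leave as entered, and what changes is how stiff the vibrations are. Over all 14,077 computed steps in which one molecule becomes another, whatever their class, none larger than 26 non-hydrogen atoms, the median correction is 0.0 kcal/mol, four in five from -0.9 kcal/mol to +1.8 kcal/mol; without a class to go by, the estimate is the electronic reaction energy itself, give or take 1.8 kcal/mol. For the 127 steps counted in this class alone the correction has a median of +1.8 kcal/mol and spans +1.6 kcal/mol to +2.3 kcal/mol in four cases of five; the step told here stands inside that range. The class's rule gives a further step's reaction energy with zero-point energy as its electronic reaction energy plus 1.8 kcal/mol, give or take 0.5 kcal/mol, as far as that range reaches from the median; what the margin covers is the correction's spread, not the error of a reaction energy. Worked on this step, the rule by the count of molecules keeps -20.8 kcal/mol; computed: -18.7 kcal/mol; 2.1 kcal/mol apart, outside the count's margin of 1.8 kcal/mol. With the class's median instead, -20.8 kcal/mol plus 1.8 kcal/mol makes -19.0 kcal/mol, 0.3 kcal/mol away from the computed -18.7 kcal/mol, inside the class's margin of 0.5 kcal/mol; here the class's rule comes nearer.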